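Which groups sit on the reacting atoms of `C[C:3](C)=[C:5]=O.C[C:2]#[C:6]Br>>C[C:3]1(C)[C:5](=O)[C:2](C)=[C:6]1Br`?

The step drawn here, read from left to right, is a [2+2] cycloaddition of a ketene with an alkyne to a cyclobutenone.

The ketene carries two methyl groups on C3. C3 is doubly bonded to C5, and C5 holds the oxygen by a second double bond. In the alkyne, C2 and C6 are joined by a triple bond, with a methyl group on C2 and a bromine atom on C6. No hydrogen stands on any of these four carbons.

Which bonds change? Two bonds form: C3-C6 joins the carbon with the two methyl groups to the carbon with the bromine, and C5-C2 joins the carbonyl carbon to the carbon with the alkyne's methyl group. C3-C5 drops to a single bond, and C2-C6 drops to a double bond.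

Every barrier is taken from the separated molecules; the structures are the gas-phase ones throughout, and a solvent model is laid on them in single-point calculations; barriers are told in electronic energy, at B3LYP-D3(BJ)/def2-SVP. This step has a barrier of 20.0 kcal/mol in the gas phase and one of 18.2 kcal/mol in a conductor-like polarizable continuum model of acetonitrile, a shift of -1.8 kcal/mol with the change of medium. With 80 steps of this class counted, the barrier shifts by a median of -1.7 kcal/mol, in eight of ten steps by -3.2 kcal/mol to -0.4 kcal/mol; this step is one of the counted; it lies within that span. If a further step of this class is in question, the barrier in the conductor-like model of acetonitrile is estimated as the one in the gas phase less 1.7 kcal/mol, in most cases within 1.5 kcal/mol, the span's greatest distance from the median; what the margin covers is the shift's spread among the counted steps, not a model's error; the margin of this class is larger than half of its median shift (1.5 kcal/mol against 1.7 kcal/mol): in eight of ten counted steps the barrier shifts the same way, by -3.2 kcal/mol at one end and -0.4 kcal/mol at the other. Carried out on this step, the rule gives 20.0 kcal/mol less 1.7 kcal/mol, that is 18.3 kcal/mol; the calculation in the conductor-like model of acetonitrile gives 18.2 kcal/mol, and that leaves 0.1 kcal/mol, inside the margin; without the 1.7 kcal/mol of the rule the gap is 1.8 kcal/mol.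

How often such an estimate holds was counted on some computed cases of the class; for further cases it may hold less often.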